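Problem. For the rearrangement `C[C@H:7]([C:2](=O)[O:8]N)[NH2:3]>>C[C@H:7]([O:8]N)[C:2](=O)[NH2:3]`, how high is the barrier, and what is the reaction energy? The convention for the answer: energies are given in electronic energy at B3LYP-D3/TZVP in the gas phase, unless something else is named, and a barrier is counted from the reactant as the data set optimised it on its own. The RGD1 data set gives the energies, at B3LYP-D3/TZVP; ours, on the set's geometries, are the bond orders and charges, at B3LYP-D3(BJ)/def2-SVP; the set assigned the saddle point to this reaction with a trained classifier, and it reports no path followed from it at a DFT level.

Solution. Read the drawn structures side by side. In the reactant `C[C@@H:7]([NH2:3])[C:2](=O)[O:8]N` the carbon C7 carries a methyl group, a hydrogen, the amino nitrogen N3 and the carbonyl carbon C2, and C2 carries the oxygen O8, which in turn bears a second amino group. In the product `C[C@H:7]([O:8]N)[C:2]([NH2:3])=O` the two heteroatoms have changed places: N3 sits on the carbonyl carbon and O8 sits on C7. Four bonds are therefore involved. C2-N3 forms and C7-O8 forms, while C2-O8 breaks and C7-N3 breaks. The bond that joins C7 to C2 is present on both sides, so the four reacting atoms close a ring of four at the transition state.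

What would one expect from the structures alone? The forecaster pictured both heteroatoms bridging the same short carbon-carbon bond, and it reasoned that this arrangement should cost much energy. The forecaster argued that the lone pair of the amino nitrogen could begin to add to the carbonyl carbon before the ester oxygen leaves. It reasoned that the carbonyl carbon would then become roughly tetrahedral and that the oxygen would shift over only afterwards. The forecaster therefore expected the breaking bond of the oxygen to be strongly stretched at the saddle point, and it expected the forming bond of the oxygen to be somewhat longer than the breaking one. The forecaster also judged the product amide to be much more stable than the reactant, which it thought would bring the barrier down somewhat.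

Now the geometry of the saddle point. The calculation places C2-N3 at 1.46 Å and C7-O8 at 2.26 Å and C2-O8 at 1.56 Å and C7-N3 at 2.23 Å at the transition state. On the forming bond of the oxygen: the forecast of 2.12 Å for C7-O8 is 0.14 Å shorter than the calculated value and counts as a hit. On the breaking bond of the oxygen: the forecast of 1.98 Å for C2-O8 is 0.42 Å longer than the calculated value.

The next question is how far each bond has changed. For what follows, the bond orders are of Wiberg's kind, in the IAO basis and the charges are IAO charges, at B3LYP-D3(BJ)/def2-SVP on the data set's geometries. On the nitrogen side, C2-N3 has made 73% of its change in bond order at the transition state, and C7-N3 has made 69% of its change in bond order. On the oxygen side, C2-O8 has made 38% of its change in bond order, and C7-O8 has made 21% of its change in bond order. The remaining bonding at the saddle point is described by two comparisons: the bond order of C2-N3 at the transition state, 0.89, is larger than that of C7-O8, 0.22, and the bond order of C2-O8 at the transition state, 0.68, is larger than that of C7-N3, 0.32. Over the whole ring, on average the four forming and breaking bonds stand at 50% of their change in bond order at the transition state, and the saddle point is central. The calculation also gives a synchronicity of 0.73 at the transition state.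

With the kind of transition state fixed, the energies can be given. For this four-membered exchange the calculation gives a barrier in electronic energy at B3LYP-D3/TZVP in the gas phase (above the reactant as the data set optimised it on its own) that comes to 78.6 kcal/mol. On the barrier: the blind forecast of 52.0 kcal/mol for the barrier in electronic energy at B3LYP-D3/TZVP in the gas phase (above the reactant as the data set optimised it on its own) lies 26.6 kcal/mol under the calculated value. For the balance between the two sides the calculation gives a reaction energy in electronic energy at B3LYP-D3/TZVP in the gas phase (between the molecules of the two sides, each as the data set optimised it on its own) that comes to -1.5 kcal/mol. At this level, the calculation puts the product amide less far below the reactant than was forecast. For the way back it gives an 80.1 kcal/mol reverse barrier in electronic energy at B3LYP-D3/TZVP in the gas phase (above the product as the data set optimised it on its own).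

In short: a barrier of 78.6 kcal/mol in electronic energy at B3LYP-D3/TZVP in the gas phase (above the reactant as the data set optimised it on its own); a reaction energy of -1.5 kcal/mol in electronic energy at B3LYP-D3/TZVP in the gas phase (between the molecules of the two sides, each as the data set optimised it on its own).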